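`C/[N+:2]([CH2-:4])=[CH:5]/[C:7](C)=O.CC[C:6]#[CH:8]`

C5-C8 and C4-C6 are the two bonds that have to be made in `C/[N+:2]([CH2-:4])=[CH:5]/[C:7](C)=O.CC[C:6]#[CH:8]>>CC[C:6]1=[CH:8][C@@H:5]([C:7](C)=O)[N:2](C)[CH2:4]1`, and no link between two atoms has to be broken outright. The step drawn here, read from left to right, is a 1,3-dipolar cycloaddition of an azomethine ylide to an alkyne. The ylide is a chain of three atoms: C4, N2 and C5. C4 is a methylene end that bears the formal negative charge. N2 bears the formal positive charge and a methyl group, and it is doubly bonded to C5. C5 bears one hydrogen and an acetyl group, whose carbonyl carbon is C7. The alkyne has its triple bond at the end of the chain: this bond joins C8, the terminal carbon with one hydrogen, to C6, which bears an ethyl group. The drawn pairing joins C5, the acetyl-bearing end of the ylide, to the terminal carbon C8, and the methylene end C4 to the ethyl-bearing carbon C6. The C8-C6 triple bond drops to a double bond, and the N2-C5 double bond to a single bond. The product is a neutral five-membered ring with N2 as its one nitrogen, now a tertiary amine nitrogen. C5 is now a stereocentre, bearing hydrogen, the acetyl group, N2 and C8. In this class two molecules meet at the saddle point; level, geometries and harmonic frequencies: B3LYP-D3(BJ)/def2-SVP; ideal gases, 298.15 K, 1 atm each; barriers count from the separated molecules. A Gibbs free energy of activation adds to the electronic barrier the changes in zero-point energy, thermal enthalpy and, times minus the temperature, entropy. In free energy the barrier of this step reads 17.1 kcal/mol, in electronic energy 4.4 kcal/mol: they differ by the correction, +12.7 kcal/mol. The entropy term alone comes to +12.2 kcal/mol: at the saddle point two molecules move as one unit, and free motion has turned into vibration. The class is counted over 209 steps: their median correction is +13.2 kcal/mol, and four in five of them fall between +11.9 kcal/mol and +15.4 kcal/mol; the step told here lies inside that range. Add 13.2 kcal/mol to a further step's electronic barrier to estimate its barrier in free energy; of the class's counted steps at least four in five lay within the margin, 2.2 kcal/mol. Tried on this step: 4.4 kcal/mol and 13.2 kcal/mol add up to 17.6 kcal/mol; the calculation gives 17.1 kcal/mol: 0.5 kcal/mol off, inside the margin.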